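`FC(F)[C:6]([S:1][CH2:5][CH:8]=[CH2:4])=[CH2:7]>>FC(F)[C:6](=[S:1])[CH2:7][CH2:4][CH:8]=[CH2:5]`

`CC(C)(C)[C:6]([S:1][CH2:5][CH:8]=[CH2:4])=[CH2:7]>>CC(C)(C)[C:6](=[S:1])[CH2:7][CH2:4][CH:8]=[CH2:5]`

As drawn, from left to right, either reaction is a Claisen-type [3,3]-sigmatropic rearrangement of an allyl vinyl or allyl aryl ether, sulfide or amine.

What stays the same in both reactions is the six-atom chain C4, C8, C5, S1, C6, C7. Each reactant is an allyl vinyl sulfide: S1 links the allyl unit at its methylene carbon C5, where C8 and the terminal carbon C4 carry the double bond, to the vinyl unit at C6, whose double bond runs to the terminal methylene C7. In the difluoromethyl member and the tert-butyl member alike, a new bond forms between C7 and C4, and S1-C5 breaks. In the same step C6-S1 rises to a double bond, C7-C6 drops to a single bond, C5-C8 rises to a double bond and C8-C4 drops to a single bond. The one change from member to member is the group on C6: a difluoromethyl group in one, a tert-butyl group in the other. C6 belongs to the reacting chain, yet neither of the two bonds that form or break ends on it; it stands next to C7 and to S1, which each carry one. Each product is a thioketone: C6 holds the doubly bonded S1, the varied group and a chain through C7 and C4 to C8, which ends in the new terminal double bond to C5.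

Two barriers that lie 1.0 kcal/mol or less apart count as too close to call; every barrier below is an electronic energy in the gas phase; the two barriers have the same kind of zero: the reactant at its lowest located minimum; the energies at both levels rest on the geometries optimised at B3LYP-D3(BJ)/def2-SVP.

At M06-2X/def2-TZVP, the difluoromethyl member has a barrier of 21.5 kcal/mol and the tert-butyl member one of 24.3 kcal/mol: the two lie 2.8 kcal/mol apart, and the difluoromethyl member has the lower barrier.

The difluoromethyl member's barrier stands at 23.3 kcal/mol and the tert-butyl member's at 25.9 kcal/mol at ωB97M-V/def2-TZVP; the gap is 2.6 kcal/mol, and the lower barrier is the difluoromethyl member's.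

Set against M06-2X/def2-TZVP, ωB97M-V/def2-TZVP moves the difluoromethyl member's barrier by +1.8 kcal/mol and the tert-butyl member's by +1.6 kcal/mol; with its sign, as the tert-butyl member's barrier less the difluoromethyl member's, the gap reads +2.8 kcal/mol and then +2.6 kcal/mol: a move of 0.2 kcal/mol.

Taking the counted pairs of the class together, 1,459 pairs of 1,490 reactions, the median size of a barrier's move is 1.2 kcal/mol, that of a gap's move 0.2 kcal/mol; 0.4 kcal/mol or less is the move of eight gaps in ten; counted over the 820 pairs whose gap is called at M06-2X/def2-TZVP: the same order at ωB97M-V/def2-TZVP in 753, the other order in none, too close to call in 67; the count takes in this pair too.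

For a further pair of this class, the gap at ωB97M-V/def2-TZVP is estimated as the gap at M06-2X/def2-TZVP, plus or minus 0.4 kcal/mol in eight cases of ten; the barriers themselves move at least twice as far: 1.2 kcal/mol in the median against 0.2 kcal/mol; these numbers are on the change of level alone, not on how true either level is.

For this pair the gap's move is 0.2 kcal/mol: within the 0.4 kcal/mol that covers eight cases of ten; the difluoromethyl member has the lower barrier at M06-2X/def2-TZVP and at ωB97M-V/def2-TZVP alike: the order holds.

How often such an estimate holds was counted on some computed cases of the class; for further cases it may hold less often.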